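`C[S:6](C)=O.Fc1cc(F)cc([C:1](=[O:7])[O:2][OH:4])c1`

Two methyl groups and a doubly bonded oxygen atom sit on S6 in `C[S:6](C)=O`. In `Fc1cc(F)cc([C:1](=[O:7])[O:2][OH:4])c1` the atom O4 carries H4 and is joined to O2, and O2 is joined to C1. C1 carries O7 as a carbonyl oxygen, and its remaining bond goes to a benzene ring. That ring bears two fluorine atoms, each meta to the ring carbon that holds C1, with one ring carbon bearing hydrogen between them. The fluorine atoms therefore stand on the ring, away from the oxygen chain, and S6 has carbon and oxygen as its only neighbours. The whole step, as drawn, is `C[S:6](C)=O.Fc1cc(F)cc([C:1](=[O:7])[O:2][OH:4])c1>>C[S:6](C)(=O)=[O:4].Fc1cc(F)cc([C:1]([OH:7])=[O:2])c1`. The step drawn here, read from left to right, is an oxidation of a sulfoxide to a sulfone by a peracid.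

Four bonds are drawn as forming or breaking: two form and two break. At sulfur, S6-O4 forms, and S6 in the sulfone `C[S:6](C)(=O)=[O:4]` bears two methyl groups and two oxygen atoms. For that new bond to exist, O4 has to part from the peroxide chain, and O4-O2 breaks. O4 also gives up its hydrogen, as O4-H4 breaks, and that hydrogen reappears on the carbonyl oxygen, where H4-O7 forms. All four changes belong to the same step, and the drawing shows no intermediate between its two sides.

The remaining changes lie within the carboxyl carbon. In the acid `Fc1cc(F)cc([C:1]([OH:7])=[O:2])c1`, C1-O7 drops to a single bond, and O7 is now a hydroxyl oxygen carrying the former H4. O2-C1 rises to a double bond, and O2 is now the carbonyl oxygen. The two oxygen atoms on C1 have thus exchanged their roles between peracid and acid: the atom that was the carbonyl oxygen holds the hydrogen, and the atom that was part of the peroxide chain is the carbonyl oxygen. The peracid has handed over O4 and kept every other heavy atom. The two methyl groups, the oxygen already on S6, the benzene ring and its two fluorine atoms stand in the products as they stand in the reactants.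

A bond's progress is the share made of its change in Wiberg bond order from end to end of the path; the energies, electronic, in the gas phase, at B3LYP-D3(BJ)/def2-SVP, count from the complex of the two partners. The barrier comes to 11.4 kcal/mol, the reaction energy to -68.6 kcal/mol. The saddle point in numbers: S6-O4 2.13 Å (bond order 0.33), H4-O7 1.69 Å (bond order 0.13), O4-H4 1.01 Å (bond order 0.73) and O4-O2 1.78 Å (bond order 0.53). On the mean the four forming and breaking bonds have come 23% of their way at the saddle point; the 47 steps of its class computed alike show a median of 24%, eight of ten between 21% and 26%: this step lies inside that span. Of these steps the half with a reaction energy of -64.1 kcal/mol or under has its saddle points at a median of 23%, the other half at 25%: 2 points apart, the more downhill half the less far along, but step by step the tie is weak (a correlation of +0.46 between reaction energy and progress; under +0.50): in this class the two halves do not part clearly; this step is of the more downhill half. Three classes computed alike, in the order of their median reaction energies, each with that median and with the median of how far the bonds have come at its saddle points: this step's class, 47 steps: -64.1 kcal/mol, 24%; an electrocyclic ring opening of a cyclobutene, 210 steps: -9.5 kcal/mol, 45%; a cheletropic loss of sulfur dioxide from a 3-sulfolene to a diene, 495 steps: +1.0 kcal/mol, 54%. In this step's class the bonds have come within 3 points of the class's median in eight of ten or more of the steps: so much to allow for on a next step of the class. Oxidised sulfur needs a larger basis than def2-SVP. B3LYP-D3(BJ)/def2-SVP puts this step's reaction energy too high: on the same geometries ωB97M-V/def2-TZVP gives -82.7 kcal/mol. At ωB97M-V/def2-TZVP the median reaction energy for this step's class would be about -78 kcal/mol in place of -64.1 kcal/mol. At ωB97M-V/def2-TZVP the median reaction energy for the cheletropic loss of sulfur dioxide from a 3-sulfolene to a diene would be about +14 kcal/mol in place of +1.0 kcal/mol.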